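What sits on the reacting atoms, read off the drawing `C[n:9]1[n:1][n:6][c:4](-c2ccc(-c3ccc(Br)cc3)o2)[n:8]1>>C[N-:9][N+:8]#[C:4]c1ccc(-c2ccc(Br)cc2)o1.[N:1]#[N:6]`: a methyl group on N9 and a furan ring on C4, while N1, N6 and N8 carry no substituent. The step drawn here, read from left to right, is a loss of dinitrogen from a 2-substituted tetrazole to a nitrile imine. The reactant's central ring has five members, four nitrogens and one carbon, in the order N9, N1, N6, C4, N8, and N8 closes back onto N9. N9 stands between N1 and N8, and C4 stands between N6 and N8. The furan is bonded to C4 through a carbon next to its oxygen. The other carbon next to that oxygen carries a phenyl ring, with bromine para to the bond between the two rings. Two ring bonds break: C4-N6 and N9-N1. N1 and N6 leave as dinitrogen, drawn with a triple bond between them. C4, N8 and N9 remain as an open chain in the nitrile imine. C4 is drawn there with a triple bond to N8, and its other neighbour is the furan carbon. N8 has two neighbours, C4 and N9, and carries a formal positive charge. N9 has two neighbours as well, N8 and the methyl carbon, and carries a formal negative charge. The reactant is drawn with no formal charges. The zero of every barrier is the reactant at its lowest located minimum; one level serves throughout, B3LYP-D3(BJ)/def2-SVP, and the energies are electronic; nothing was optimised in a solvent model: the gas-phase geometries are kept, and the energy in such a model is computed on them as they are. This step's barrier is 43.6 kcal/mol in the gas phase and 45.6 kcal/mol in a conductor-like polarizable continuum model of toluene: the change of medium shifts the barrier by +2.0 kcal/mol. Taking the 274 counted steps of the class together, a median shift of +1.7 kcal/mol is found, and a span of +0.6 kcal/mol to +2.0 kcal/mol for eight of ten; this step, itself counted, lies at the upper edge of that span. Turning to a further step of this class, add 1.7 kcal/mol to the value in the gas phase, and the result estimates that step's barrier in the conductor-like model of toluene; the margin that goes with the estimate is 1.1 kcal/mol (so far does the span reach from its median); such a margin leaves the continuum model's own error aside; at 1.1 kcal/mol the margin is over half of the median's 1.7 kcal/mol: the rule says which way the barrier shifts rather than how far. Taking this step as the case, 43.6 kcal/mol plus 1.7 kcal/mol is 45.3 kcal/mol; the calculation in the conductor-like model of toluene gives 45.6 kcal/mol, and that leaves 0.3 kcal/mol, inside the margin; had nothing been added, 2.0 kcal/mol would lie between the two.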